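`CO/[CH:6]=[CH:8]/[CH:1]=[CH2:9].C=CC(=O)[CH:3]=[CH2:4]`

Notes to self on this cycloaddition. The ring where the bonds change has six atoms: C9, C1, C8 and C6 from the diene `C=C/C=C/OC`, C3 and C4 from the enone `C=CC(=O)C=C`. With labels the step is `CO/[CH:6]=[CH:8]/[CH:1]=[CH2:9].C=CC(=O)[CH:3]=[CH2:4]>>C=CC(=O)[C@H:3]1[C@H:6](OC)[CH:8]=[CH:1][CH2:9][CH2:4]1`.

Reading the drawn structures: C9-C4 forms and C6-C3 forms, which closes the ring. C1-C8 rises to a double bond. C9-C1 drops to a single bond, C8-C6 drops to a single bond, and C4-C3 drops to a single bond. The methoxy group stands on C6, and the acyl group with its untouched vinyl end stands on C3, so the two substituted carbons become neighbours in the product `C=CC(=O)[C@@H]1CCC=C[C@H]1OC`. The saddle point that was located is the exo one, with the enone's carbonyl group s-cis to the reacting C4-C3 double bond.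

Now the thing I keep tripping over. There is one saddle point, yet "the barrier" can be quoted as several numbers. How high is it? Counted from where? What does each level give on the same geometries? Does a continuum solvent move it?

Convention for these notes: energies are given in electronic energy at ωB97M-V/def2-TZVP//B3LYP-D3(BJ)/def2-SVP in the gas phase, unless something else is named, and a barrier is counted from the separated molecules.

In that convention the calculation finds a 14.3 kcal/mol barrier in electronic energy above the separated molecules at ωB97M-V/def2-TZVP//B3LYP-D3(BJ)/def2-SVP in the gas phase.

Now the starting point of the count. What else is there to count from? With the second starting point the climb comes out as a 16.5 kcal/mol barrier in electronic energy above the complex of the two partners at ωB97M-V/def2-TZVP//B3LYP-D3(BJ)/def2-SVP in the gas phase. How far apart do the two zeros lie at the level of the geometry itself? There, counted from the complex of the two partners the barrier in electronic energy at B3LYP-D3(BJ)/def2-SVP in the gas phase is 4.1 kcal/mol higher than counted from the separated molecules. The depth of the complex is no sharp number here: in a double-zeta basis close partners borrow each other's basis functions, and that lowers both the complex and the transition state by a few kcal/mol against the separated molecules.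

Level of theory next, geometries kept fixed. Side by side, on the geometries optimised at B3LYP-D3(BJ)/def2-SVP, the saddle point's and those of the minima on both sides, the barrier in electronic energy above the separated molecules in the gas phase comes to 6.6 kcal/mol at B3LYP-D3(BJ)/def2-SVP, 15.6 kcal/mol at B3LYP/6-31G(d), 6.2 kcal/mol at B3LYP-D3(BJ)/6-31G(d), 13.0 kcal/mol at M06-2X/def2-TZVP and 14.3 kcal/mol at ωB97M-V/def2-TZVP. Then each shift against the geometry's own level, one at a time. Set against B3LYP-D3(BJ)/def2-SVP, B3LYP/6-31G(d)//B3LYP-D3(BJ)/def2-SVP raises the barrier, counted from the separated molecules, by 9.0 kcal/mol, both in electronic energy in the gas phase. Set against B3LYP-D3(BJ)/def2-SVP, B3LYP-D3(BJ)/6-31G(d)//B3LYP-D3(BJ)/def2-SVP moves the barrier, counted from the separated molecules, by 0.4 kcal/mol, which counts as about the same, both in electronic energy in the gas phase. Set against B3LYP-D3(BJ)/def2-SVP, M06-2X/def2-TZVP//B3LYP-D3(BJ)/def2-SVP raises the barrier, counted from the separated molecules, by 6.3 kcal/mol, both in electronic energy in the gas phase.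

Solvent comes at the end, as continuum models on the same geometries. For toluene, going from the gas phase to a conductor-like polarizable continuum model of toluene at B3LYP-D3(BJ)/def2-SVP, in electronic energy, moves the barrier, counted from the separated molecules, by 0.1 kcal/mol, which counts as about the same. With the other toluene model, going from the gas phase to the SMD (solvation model based on density) continuum model of toluene at B3LYP-D3(BJ)/def2-SVP, in electronic energy, moves the barrier, counted from the separated molecules, by 0.0 kcal/mol, which counts as about the same. For acetonitrile, going from the gas phase to a conductor-like polarizable continuum model of acetonitrile at B3LYP-D3(BJ)/def2-SVP, in electronic energy, moves the barrier, counted from the separated molecules, by 0.3 kcal/mol, which counts as about the same. With the other acetonitrile model, going from the gas phase to the SMD (solvation model based on density) continuum model of acetonitrile at B3LYP-D3(BJ)/def2-SVP, in electronic energy, moves the barrier, counted from the separated molecules, by 0.6 kcal/mol, which counts as about the same.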